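`C[Si](C)(C)[C:8]([CH2:1][C@H:9](F)[CH:6]=[CH2:7])=[CH2:2]`

Notes on this one, for later. Start with the groups on the drawn reactant. The trimethylsilyl group stands on C8, and C8 is doubly bonded to the methylene end C2. C1 is a methylene carbon linking C8 to C9. The fluorine stands on C9, a stereocentre, and C9 also carries C6, which is doubly bonded to the methylene end C7.

The step as drawn: `C[Si](C)(C)[C:8]([CH2:1][C@H:9](F)[CH:6]=[CH2:7])=[CH2:2]>>C[Si](C)(C)[C:8](=[CH2:1])[CH2:2][CH2:7]/[CH:6]=[CH:9]\F`

The step drawn here, read from left to right, is a Cope rearrangement.

Reading across the arrow, C7-C2 forms and C9-C1 breaks. C7-C6 drops to a single bond, and so does C8-C2. C6-C9 rises to a double bond, and so does C1-C8. In the product C8 still carries the silyl group and C9 still carries the fluorine. The stereocentre at C9 is gone, and the double bond C6-C9 is drawn with the fluorine and C7 on the same side.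

At the saddle point the reacting atoms form a ring of six atoms, in a boat. That saddle point and the minima on both sides were optimised at B3LYP-D3(BJ)/def2-SVP, and every other level here is a single point on those structures. For these notes, here the level is B3LYP-D3(BJ)/def2-SVP in the gas phase, energies are told in electronic energy and a barrier is measured from the reactant at its lowest located minimum, save where something else is named.

So, what is open? How high is the barrier at each level? How far apart do the levels put it for this one saddle point? And what is the reaction energy at each of them?

Shifts come first. Take a change of basis set alone: going from B3LYP-D3(BJ)/def2-SVP to B3LYP-D3(BJ)/def2-TZVP//B3LYP-D3(BJ)/def2-SVP, in electronic energy in the gas phase, lowers the barrier, counted from the reactant at its lowest located minimum, by 1.9 kcal/mol. Next, a level with another functional and another basis set: going from B3LYP-D3(BJ)/def2-SVP to M06-2X/6-31G(d)//B3LYP-D3(BJ)/def2-SVP, in electronic energy in the gas phase, raises the barrier, counted from the reactant at its lowest located minimum, by 5.6 kcal/mol. Now its sibling with a different basis set: going from B3LYP-D3(BJ)/def2-SVP to M06-2X/def2-TZVP//B3LYP-D3(BJ)/def2-SVP, in electronic energy in the gas phase, raises the barrier, counted from the reactant at its lowest located minimum, by 3.9 kcal/mol. Two levels remain. Then, going from B3LYP-D3(BJ)/def2-SVP to ωB97M-V/def2-TZVP//B3LYP-D3(BJ)/def2-SVP, in electronic energy in the gas phase, raises the barrier, counted from the reactant at its lowest located minimum, by 6.3 kcal/mol. Finally, going from B3LYP-D3(BJ)/def2-SVP to ωB97X-D/def2-SVP//B3LYP-D3(BJ)/def2-SVP, in electronic energy in the gas phase, raises the barrier, counted from the reactant at its lowest located minimum, by 7.1 kcal/mol.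

Now the barriers themselves, in the same order. Keeping the structures of the saddle point and of the minima on both sides as B3LYP-D3(BJ)/def2-SVP gave them, the barrier in electronic energy above the reactant at its lowest located minimum in the gas phase is 41.9 kcal/mol at B3LYP-D3(BJ)/def2-SVP, 40.0 kcal/mol at B3LYP-D3(BJ)/def2-TZVP, 47.5 kcal/mol at M06-2X/6-31G(d), 45.8 kcal/mol at M06-2X/def2-TZVP, 48.2 kcal/mol at ωB97M-V/def2-TZVP and 49.0 kcal/mol at ωB97X-D/def2-SVP.

Now the reaction energies, same order again. The calculation opens with a 0.8 kcal/mol reaction energy in electronic energy between the reactant and the product, each at its lowest located minimum at B3LYP-D3(BJ)/def2-SVP in the gas phase. Then comes a 0.3 kcal/mol reaction energy in electronic energy between the reactant and the product, each at its lowest located minimum at B3LYP-D3(BJ)/def2-TZVP//B3LYP-D3(BJ)/def2-SVP in the gas phase. The next pair of entries is a 1.4 kcal/mol reaction energy in electronic energy between the reactant and the product, each at its lowest located minimum at M06-2X/6-31G(d)//B3LYP-D3(BJ)/def2-SVP in the gas phase and a 1.0 kcal/mol reaction energy in electronic energy between the reactant and the product, each at its lowest located minimum at M06-2X/def2-TZVP//B3LYP-D3(BJ)/def2-SVP in the gas phase. The closing pair is a 1.2 kcal/mol reaction energy in electronic energy between the reactant and the product, each at its lowest located minimum at ωB97M-V/def2-TZVP//B3LYP-D3(BJ)/def2-SVP in the gas phase and a -0.1 kcal/mol reaction energy in electronic energy between the reactant and the product, each at its lowest located minimum at ωB97X-D/def2-SVP//B3LYP-D3(BJ)/def2-SVP in the gas phase.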